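`[CH2:2]=[N+:8]=[N-:5].O=[N+]([O-])c1ccc([C:3]#[CH:1])cc1>>O=[N+]([O-])c1ccc([C:3]2=[CH:1][CH2:2][N:8]=[N:5]2)cc1`

`[CH2:2]=[N+:8]=[N-:5].C[Si](C)(C)C[C:3]#[CH:1]>>C[Si](C)(C)C[C:3]1=[CH:1][CH2:2][N:8]=[N:5]1`

Taken from left to right as drawn, the one reaction is a 1,3-dipolar cycloaddition of a diazo compound to an alkyne and so is the other.

Both reactions have the same diazo compound on the left-hand side, a chain that runs from the methylene carbon C2 through N8, formally positive, to N5, formally negative. Beside it stands a terminal alkyne, with C1 bearing hydrogen and C3 bearing the group that tells the 4-nitrophenyl member from the (trimethylsilyl)methyl member. On the right-hand side of each stands one molecule with a five-membered ring of C3, C1, C2, N8 and N5. Two bonds are new there, C2-C1 and N5-C3, and these close the ring. The C2-N8 bond drops to a single bond, the triple bond C1-C3 is a double bond on the right-hand side, and the formal charges on N8 and N5 are gone. The changed group stands on C3 on each side, an atom whose bonds change. In the 4-nitrophenyl member, C3 is bonded to a carbon of a benzene ring, and the nitro group sits at the para position of that ring. In the (trimethylsilyl)methyl member, C3 is bonded to a methylene carbon, which is in turn bonded to the silicon of the trimethylsilyl group.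

Either member's reaction energy is a difference between the separate, relaxed molecules of the two sides: right-hand side less left-hand side; reactants and products keep their gas-phase structures, and the solvent model is applied to these in a single-point calculation; reaction energies are ranked with their signs, the more negative being the lower, and not ranked at 1.0 kcal/mol or less apart; what is compared throughout is the electronic reaction energy at B3LYP-D3(BJ)/def2-SVP. For the reaction energy in the gas phase the calculation returns -56.4 kcal/mol for the 4-nitrophenyl member and -55.3 kcal/mol for the (trimethylsilyl)methyl member, so that the 4-nitrophenyl member lies 1.1 kcal/mol lower. In a conductor-like polarizable continuum model of toluene, -57.1 kcal/mol is computed as the reaction energy of the 4-nitrophenyl member, -55.4 kcal/mol as that of the (trimethylsilyl)methyl member: the 4-nitrophenyl member is lower in reaction energy by 1.7 kcal/mol. On paper, the (trimethylsilyl)methyl member's reaction forwards and the 4-nitrophenyl member's backwards add up to an exchange, whose energy is the (trimethylsilyl)methyl member's reaction energy less the 4-nitrophenyl member's. The 4-nitrophenyl member's reaction energy shifts by -0.7 kcal/mol between the gas phase and the conductor-like model of toluene; the (trimethylsilyl)methyl member's shifts by -0.1 kcal/mol; with its sign, the difference is +1.1 kcal/mol before and +1.7 kcal/mol after the change, 0.6 kcal/mol apart. For 329 pairs from 315 reactions of the class, a pair's difference changes by a median of 0.3 kcal/mol, against 0.5 kcal/mol for a reaction energy alone, both as sizes; in eight pairs out of ten the change is 0.8 kcal/mol or less; ranking is possible in the gas phase for 261 pairs: in the conductor-like model of toluene the ranking comes out the same in 241, opposite in none, too close to call in 20; this pair was itself counted. For a pair of the class that was not counted, carry the difference in the gas phase over unchanged; eight times out of ten the difference in the conductor-like model of toluene lies within 0.8 kcal/mol of that; the ranking is kept in 241 of 261 ranked pairs; for a single reaction energy the median shift is 0.5 kcal/mol, above the difference's 0.3 kcal/mol yet under two times that; what is measured is the change of medium, not the error of the continuum model. The rule, applied to this pair, misses by 0.6 kcal/mol, within the 0.8 kcal/mol allowed; and the 4-nitrophenyl member keeps the lower reaction energy from the gas phase to the conductor-like model of toluene.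

How often such an estimate holds was counted on some computed cases of the class; for further cases it may hold less often.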